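As drawn, `N#C[C:9]1=[CH:7][CH:8]=[CH:6]C1.N#C[C:5]#[CH:1]>>N#C[C@:9]12C[C@H:6]([CH:8]=[CH:7]1)[CH:1]=[C:5]2C#N` has a cyano group on a reacting carbon of each molecule. The step drawn here, read from left to right, is a Diels-Alder reaction with an alkyne as the dienophile.

On the left stands the diene, a five-membered carbon ring with two double bonds, one between C9 and C7 and one between C8 and C6. These four carbons form a chain in the order C9, C7, C8, C6, and a methylene carbon closes the ring between the two ends of that chain. C9 carries a cyano group and has no hydrogen. C7, C8 and C6 carry one hydrogen each. The methylene carbon is bonded to both diene ends, C9 and C6, and none of its bonds is on the list of changes. The other molecule is an alkyne, with C5-C1 as its carbon-carbon triple bond. C5 carries the second cyano group, and C1 carries a hydrogen.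

Two bonds form, C9-C5 and C6-C1. The carbon with the cyano group at one end of the diene is thus bonded to the cyano-bearing carbon of the alkyne, and the two hydrogen-bearing ends are bonded to each other. In the diene, C9-C7 drops to a single bond, C8-C6 drops to a single bond, and C7-C8 rises to a double bond. In the alkyne, the triple bond C5-C1 becomes a double bond. Both cyano groups stay on the carbons that bear them in the starting molecules.

The product is a bicycle in which three bridges link C9 and C6: the methylene carbon, the new double bond C7-C8 and the double bond C5-C1. C9 now has four carbon neighbours, and the two cyano groups stand on adjacent carbons, C9 and C5.

In this class two molecules meet at the saddle point; level, geometries and harmonic frequencies: B3LYP-D3(BJ)/def2-SVP; ideal gases, 298.15 K, 1 atm each; barriers count from the separated molecules. From electronic to Gibbs free energy a barrier adds three changes: zero-point energy, thermal enthalpy, and entropy times minus the temperature. 13.5 kcal/mol in electronic energy, 25.6 kcal/mol in free energy: a correction of +12.1 kcal/mol. The entropy term alone comes to +11.6 kcal/mol: at the saddle point two molecules move as one unit, and free motion has turned into vibration. Four in five of 78 counted reactions of the class show a correction from +11.3 kcal/mol to +12.6 kcal/mol, median +12.2 kcal/mol; here it lies inside that range. What to try on a further reaction of the class: add 12.2 kcal/mol, allow a margin of 0.9 kcal/mol; at least four cases in five stayed inside that. Here: 25.7 kcal/mol by the sum, 25.6 kcal/mol by the calculation: 0.1 kcal/mol apart, inside the margin.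

How often such an estimate holds was counted on some computed cases of the class; for further cases it may hold less often.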